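Which groups sit on the reacting atoms? In `Cl[C:9]1=[CH:5]C[CH:1]=[CH:2]1.C[Si](C)(C)C[CH:7]=[O:6]>>C[Si](C)(C)C[C@@H:7]1[C@@H:1]2C[C@@H:5]([C:9](Cl)=[CH:2]2)[O:6]1` the diene `Cl[C:9]1=[CH:5]C[CH:1]=[CH:2]1` offers its two ends, C1 and C5, and chlorine sits on C9, next to C5. The aldehyde `C[Si](C)(C)C[CH:7]=[O:6]` offers C7 and O6. Its (trimethylsilyl)methyl group stands directly on C7, where a new bond forms. Two bonds form, C1-C7 and C5-O6.

What is changed in the second member? In `Cl[C:9]1=[CH:5]C[CH:1]=[CH:2]1.FC(F)[CH:7]=[O:6]>>FC(F)[C@@H:7]1[C@@H:1]2C[C@@H:5]([C:9](Cl)=[CH:2]2)[O:6]1` the diene stays as it was, and the aldehyde `[O:6]=[CH:7]C(F)F` carries a difluoromethyl group on C7.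

What should this one change do? From the structures the forecaster reasoned that electrons would flow from the diene toward the aldehyde. It argued that the two fluorines should pull density away from C7 and make it more electrophilic. The forecaster judged that the group with silicon would push density toward the carbonyl and make C7 less willing to accept the diene. The forecaster expected the difluoromethyl member to have the lower barrier and guessed the size of the gap.

How high are the two barriers? Unless something else is named, an energy here is an electronic energy at ωB97M-V/def2-TZVP on geometries from B3LYP-D3(BJ)/def2-SVP in the gas phase and a barrier is counted from the separated molecules. The members are compared by their exo transition states, and the endo ones are left out. The blind forecast that the difluoromethyl member would have the lower barrier holds: the barrier in electronic energy above the separated molecules at ωB97M-V/def2-TZVP//B3LYP-D3(BJ)/def2-SVP in the gas phase for the difluoromethyl member, 16.3 kcal/mol, is lower than that for the (trimethylsilyl)methyl member, 25.4 kcal/mol. On the size of the gap, the blind forecast of 4.0 kcal/mol for the gap by which the difluoromethyl member would lie below the other, both barriers taken in electronic energy above the separated molecules at ωB97M-V/def2-TZVP//B3LYP-D3(BJ)/def2-SVP in the gas phase, came out 5.1 kcal/mol too small. In the calculation, the barrier in electronic energy above the separated molecules at ωB97M-V/def2-TZVP//B3LYP-D3(BJ)/def2-SVP in the gas phase of the (trimethylsilyl)methyl member lies 9.1 kcal/mol above that of the difluoromethyl member.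

What happens at the two transition states? Charges are IAO charges and bond orders are Wiberg bond orders in the IAO basis, at B3LYP-D3(BJ)/def2-SVP. The changed group stands on C7. The next bonds to ask about are C1-C7 and C5-O6. At the transition state of the difluoromethyl member, C1-C7 is further along than C5-O6.

How evenly do these two bonds change? The synchronicity at the transition state of the (trimethylsilyl)methyl member, 0.83, is larger than that at the transition state of the difluoromethyl member, 0.76.

What do the two members share? The two members are about the same in the mean share of their change in bond order that the two forming bonds have made, the charge on C1, the charge on C5 and the charge on O6, all at the transition state.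

Where on the path does each saddle point sit? The transition state is central in both members.

What charge sits on C7, the atom that carries the changed group? The charge on C7 at the transition state of the difluoromethyl member, 0.12 e, is more negative than that at the transition state of the (trimethylsilyl)methyl member, 0.16 e.

Where does the step end? The reaction energy in electronic energy between the separate, relaxed molecules of the two sides at ωB97M-V/def2-TZVP//B3LYP-D3(BJ)/def2-SVP in the gas phase for the difluoromethyl member, -18.2 kcal/mol, is lower than that for the (trimethylsilyl)methyl member, -9.1 kcal/mol.

How do the barriers look at the level of the geometries? The barrier in electronic energy above the separated molecules at B3LYP-D3(BJ)/def2-SVP in the gas phase for the (trimethylsilyl)methyl member, 21.3 kcal/mol, is higher than that for the difluoromethyl member, 10.9 kcal/mol.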